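`[CH:1]#[N+:5][O-:6].C/[CH:4]=[N:2]/C>>C[C@@H:4]1[O:6][N:5]=[CH:1][N:2]1C`

`Cl[C:1]#[N+:5][O-:6].C/[CH:4]=[N:2]/C>>C[C@@H:4]1[O:6][N:5]=[C:1](Cl)[N:2]1C`

Read from left to right, both reactions drawn here are of one class: each is a 1,3-dipolar cycloaddition of a nitrile oxide to an imine.

The single change between the two drawings is the group on C1: a hydrogen in the hydrogen member, a chlorine in the chloro member. C1 is the carbon end of the nitrile oxide, and it gains a bond in the reaction, so the changed group stands directly on a reacting atom. That carbon is triply bonded to N5. N5 carries the positive charge, and O6, bonded to it, the negative one. The partner in both members is the same imine, with a double bond between C4 and N2 and a methyl group on each of those atoms. Two new bonds form, C1-N2 and O6-C4, and no bond is drawn as breaking. C1-N5 drops to a double bond and N2-C4 drops to a single bond. Each product is a five-membered ring of C4, O6, N5, C1 and N2, with the hydrogen or the chlorine still on C1.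

Which barrier is the lower is said only for gaps over 1.0 kcal/mol; each structure is the one optimised at B3LYP-D3(BJ)/def2-SVP, whatever the level of its energy; either member's barrier starts from the separated molecules; the barriers are told in electronic energy, in the gas phase.

At B3LYP-D3(BJ)/def2-SVP the calculation gives 9.1 kcal/mol for the hydrogen member and 2.9 kcal/mol for the chloro member; the chloro member's is the lower by 6.2 kcal/mol.

The barriers at ωB97M-V/def2-TZVP are 13.0 kcal/mol for the hydrogen member and 7.2 kcal/mol for the chloro member: the two lie 5.8 kcal/mol apart, and the chloro member has the lower barrier.

From B3LYP-D3(BJ)/def2-SVP to ωB97M-V/def2-TZVP the hydrogen member's barrier moves by +3.9 kcal/mol and the chloro member's by +4.3 kcal/mol; the gap between the two, counted as the chloro member's barrier less the hydrogen member's, changes from -6.2 kcal/mol to -5.8 kcal/mol, by 0.4 kcal/mol.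

With 70 pairs of 61 reactions of this class counted, 4.0 kcal/mol is the median size of a barrier's move and 0.6 kcal/mol that of a gap's; eight of ten gaps move by 1.0 kcal/mol or less; counted over the 59 pairs whose gap is called at B3LYP-D3(BJ)/def2-SVP: the same order at ωB97M-V/def2-TZVP in 45, the other order in 1, too close to call in 13; the count holds this pair too.

Turning to a further pair of the class, the gap at ωB97M-V/def2-TZVP is usually found within 1.0 kcal/mol of the gap at B3LYP-D3(BJ)/def2-SVP; against a gap's 0.6 kcal/mol, a barrier's own median move is 4.0 kcal/mol: twice as much or more; these numbers are on the change of level alone, not on how true either level is.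

This pair's gap moves by 0.4 kcal/mol, within the 1.0 kcal/mol that eight of ten keep; the order of the two holds, with the chloro member the lower at B3LYP-D3(BJ)/def2-SVP as at ωB97M-V/def2-TZVP.

How often such an estimate holds was counted on some computed cases of the class; for further cases it may hold less often.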